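`[Ru:5]<-1([Cl:2])(=[CH:4]c2ccc(cc2)F)([Cl:6])(<-[CH:3](=[CH2:1]1)[C@]12COC(C(=C)[C@@H]2CCCC1)=O)<-[C]1N(c2c(C)cc(C)cc2C)C=CN1c1c(cc(cc1C)C)C`

The organic partner is a bicyclic lactone, and its vinyl group, C3-C1, sits side-on on Ru5. The same metal holds C4, the carbene carbon bearing a para-fluorophenyl group. Here is the step: `[Ru:5]<-1([Cl:2])(=[CH:4]c2ccc(cc2)F)([Cl:6])(<-[CH:3](=[CH2:1]1)[C@]12COC(C(=C)[C@@H]2CCCC1)=O)<-[C]1N(c2c(C)cc(C)cc2C)C=CN1c1c(cc(cc1C)C)C>>[Ru:5]1([Cl:2])(<-[C]2N(C=CN2c2c(C)cc(cc2C)C)c2c(C)cc(C)cc2C)([C@@H:3]([C@@]23CCCC[C@H]3C(=C)C(OC2)=O)[CH2:1][C@H:4]1c1ccc(F)cc1)[Cl:6]`

What happens here is the closure of a four-membered ring from a ruthenium carbene and a bound alkene. In the starting complex Ru5 bears a dimesityl imidazolylidene carbene and two chloride ligands. As drawn, C4-C1 forms; the side-on hold of the alkene gives way to a bond from C3 to Ru5. Energies and structures were computed with OrbMol v2, a neural network potential; OrbMol v2 was fitted to ωB97M-V/def2-TZVPD, and a small network taught at this level on similar steps corrected energies and geometries alike. All three points were computed as singlets.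

The forecaster was given the drawing, the kind of step, the method and a note on the starting form, and no number. The forecaster reasoned that the strongly donating imidazolylidene pushed electron density toward an electron-poor metal and favoured an easy, early-to-middle closure into the metallacycle. It expected the two chlorides to move toward a mutually trans arrangement, with the new ring lying roughly perpendicular to them. It took the unsubstituted parent as its baseline, a very easy and mildly downhill closure, and judged that this substrate pushed both energy values up. It reasoned that closure cost C4 the conjugation with its para-fluorophenyl group, with the fluorine itself adding little, and that the bulky quaternary ring carbon on C3 ended up on the metal beside the mesityl walls. It noted that C1, an unhindered methylene, took the new bond at the least crowded alkene end, yet judged that crowding across the ring, together with ring strain, cancelled most of the gain from the new carbon-carbon sigma bond. It therefore expected a moderate barrier, a step slightly uphill, and a saddle point fairly product-like but still long in C4-C1.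

The zero is the starting minimum, in gas-phase electronic energy. This step has a 1.7 kcal/mol barrier. The barrier belongs to a single starting conformer. Zero-point energy is left out of the electronic energies. The second minimum sits 2.8 kcal/mol below the first, which leaves a return barrier of 4.5 kcal/mol. One barrier of the step, forward or back, lies near the method's error.

Now the geometry. C4-C1 passes from 2.06 Å in the transition state to 1.57 Å in the product form. C3-C1 is 1.36 Å in the reactant form, 1.42 Å at the transition state and 1.59 Å in the product form, and Ru5-C4 goes from 1.83 Å in the reactant form to 1.86 Å at the saddle and to 1.97 Å in the product form. Ru5-C3 runs from 2.14 Å in the transition structure to 1.96 Å in the product form. Ru5-C1 is 2.26 Å at the saddle and 2.21 Å in the product form, and at the end C1 touches Ru5, although the drawing gives no bond. The angle Cl6-Ru5-Cl2 is 170° in the reactant form, 170° in the transition structure and 177° in the product form.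

Now the scorecard. On the barrier the forecaster said 9.0 kcal/mol, which is 7.3 kcal/mol too high. The guess for the end minus the start, 1.0 kcal/mol, ended up 3.8 kcal/mol too high. The guess for C4-C1 in the transition state, 2.12 Å, came out 0.06 Å too long.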